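`C[C:5](C)=[S+:4][O-:2].FC(F)(F)[C:3]#[C:7]C(F)(F)F>>C[C:5]1(C)[S:4][O:2][C:7](C(F)(F)F)=[C:3]1C(F)(F)F`

`N#CC[C:5](CC#N)=[S+:4][O-:2].FC(F)(F)[C:3]#[C:7]C(F)(F)F>>N#CC[C:5]1(CC#N)[S:4][O:2][C:7](C(F)(F)F)=[C:3]1C(F)(F)F`

Each of the two reactions drawn here, read from left to right, is a 1,3-dipolar cycloaddition of a sulfine (a thiocarbonyl oxide) to an alkyne.

The alkyne is the same in both reactions: C3 and C7 are joined by a triple bond, and each carries a trifluoromethyl group. The core of the sulfine is shared as well: C5 is double-bonded to S4, and S4 carries O2, with a positive charge drawn on the sulfur and a negative charge on the oxygen. In the methyl member and the cyanomethyl member alike, two bonds form: C5-C3 forms between the sulfine carbon and one alkyne carbon, and O2-C7 forms between the oxygen and the other alkyne carbon. Neither reaction is drawn with a bond breaking outright. C5-S4 drops to a single bond, and the triple bond C3-C7 drops to a double bond.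

The difference lies in the groups on C5. In the methyl member, C5 carries two methyl groups. In the cyanomethyl member, it carries two cyanomethyl groups, each a methylene carbon bearing a cyano group. The changed group therefore sits directly on C5, an atom that gains a bond, and its cyano group stands one carbon away from C5. Each product is a neutral five-membered ring of C5, S4, O2, C7 and C3. In that ring, C3 and C7 are double-bonded and keep their trifluoromethyl groups, O2 links C7 to S4, and C5 keeps the two groups of its member.

The two barriers have the same kind of zero: the separated molecules; the level B3LYP-D3(BJ)/def2-SVP and the gas phase apply to every barrier here; the geometries come from B3LYP-D3(BJ)/def2-SVP for both kinds of energy, the harmonic frequencies from the same level; gaps of 1.0 kcal/mol or less are left uncalled; a zero-point-corrected energy holds the electronic energy and the zero-point energy of the harmonic vibrations.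

The barriers in electronic energy are 4.7 kcal/mol for the methyl member and 6.4 kcal/mol for the cyanomethyl member: the methyl member has the lower barrier, by 1.7 kcal/mol.

The methyl member's barrier stands at 5.6 kcal/mol and the cyanomethyl member's at 7.0 kcal/mol in the zero-point-corrected energy: the methyl member has the lower barrier, by 1.4 kcal/mol.

Going from electronic energy to the zero-point-corrected energy, the barrier of the methyl member moves by +0.9 kcal/mol, that of the cyanomethyl member by +0.6 kcal/mol; the cyanomethyl member's barrier less the methyl member's makes a gap of +1.7 kcal/mol before the change and of +1.4 kcal/mol after, a move of 0.3 kcal/mol.

Among 562 counted pairs that 457 reactions of the class form, the median size of a barrier's move is 1.0 kcal/mol, that of a gap's move 0.1 kcal/mol; 0.3 kcal/mol or less is the move of eight gaps in ten; of the 276 pairs whose gap is called in electronic energy, the order in the zero-point-corrected energy is the same in 256, the reverse in none and too close to call in 20; the count takes in this pair too.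

As for a further pair of this class, the gap in electronic energy carries over to the zero-point-corrected energy as it is, within 0.3 kcal/mol in eight cases of ten; a single barrier is another matter: its median move, 1.0 kcal/mol, is at least twice the gap's, 0.1 kcal/mol; how true the harmonic treatment is lies outside these numbers.

With 0.3 kcal/mol, the move of this pair's gap lies within the allowance of 0.3 kcal/mol; and the order stands: the lower barrier is the methyl member's in electronic energy and in the zero-point-corrected energy.

How often such an estimate holds was counted on some computed cases of the class; for further cases it may hold less often.

Oxidised sulfur needs a larger basis than def2-SVP. On the same geometries the more reliable ωB97M-V/def2-TZVP gives electronic barriers of 14.7 kcal/mol for the methyl member and 17.3 kcal/mol for the cyanomethyl member.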